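Consider the fragmentation `C[C@@H:6]([OH:1])[C@H:4](O)[CH:2]=O>>C/[CH:6]=[CH:4]\O.O=[CH:2][OH:1]`, in which one molecule gives an enol and formic acid. How high is the barrier, and what are the lengths of the forming and breaking bonds, taken at the saddle point? What follows is electronic energy at B3LYP-D3/TZVP in the gas phase wherever nothing else is named, with each barrier counted from the reactant as the data set optimised it on its own. The energies are the RGD1 data set's own, at B3LYP-D3/TZVP; the set assigned the saddle point to this reaction with a trained classifier and reports no path followed from it at a DFT level; bond orders and charges are ours, at B3LYP-D3(BJ)/def2-SVP on the data set's geometries.

The solution begins with the drawn structures. In the reactant `C[C@@H:6]([OH:1])[C@H:4](O)[CH:2]=O`, C6 carries a methyl group and the hydroxyl oxygen O1. Its neighbour C4 carries a second hydroxyl group and the aldehyde carbon C2. In the products, O1 belongs to formic acid `O=[CH:2][OH:1]` and is bonded to C2, while C6 and C4 remain in the enol `C/[CH:6]=[CH:4]\O`. The two sides therefore differ as follows. C2-O1 forms. C4-C2 breaks. C6-O1 breaks. Between the carbons that stay behind, C4-C6 rises to a double bond. The hydrogen on O1 stays on O1, and the aldehyde hydrogen stays on C2, so no hydrogen changes its partner.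

What kind of transition state does this demand? O1, C6, C4 and C2 are already linked in a chain in the reactant, and the new bond joins the two terminal atoms, so the reacting atoms form a ring of four.

What distances separate the reacting atoms in that ring? The calculation gives 1.61 Å for C2-O1 and 1.73 Å for C4-C2 and 2.04 Å for C6-O1 at the transition state.

Distances alone do not say how much bonding is present, and for that the bond orders are of Wiberg's kind, in the IAO basis and the charges are IAO charges, at B3LYP-D3(BJ)/def2-SVP on the data set's geometries. How much has each bond changed at the saddle point? For the new bond the calculation finds that C2-O1 has made 58% of its change in bond order at the transition state. For the two breaking bonds, C4-C2 has made 33% of its change in bond order, and C6-O1 has made 67% of its change in bond order. The two breaking bonds can be set side by side: the bond order of C6-O1 at the transition state, 0.31, is smaller than that of C4-C2, 0.65. The carbon pair that becomes the alkene shows C4-C6 with a bond order of 1.19 at the transition state. Where does the saddle point stand between the two sides? On the average, the three forming and breaking bonds have made 53% of their change in bond order on average, and the transition state is central.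

How high does this four-membered arrangement lie? The calculation gives a 53.5 kcal/mol barrier in electronic energy at B3LYP-D3/TZVP in the gas phase (above the reactant as the data set optimised it on its own). What does the fragmentation cost or return overall? The calculation gives a reaction energy of 7.0 kcal/mol in electronic energy at B3LYP-D3/TZVP in the gas phase (between the molecules of the two sides, each as the data set optimised it on its own). For the back reaction, the addition of formic acid to the enol, it gives a 46.5 kcal/mol reverse barrier in electronic energy at B3LYP-D3/TZVP in the gas phase (above the separate products, each as the data set optimised it on its own).

The answer: a barrier of 53.5 kcal/mol in electronic energy at B3LYP-D3/TZVP in the gas phase (above the reactant as the data set optimised it on its own); C2-O1 at 1.61 Å and C4-C2 at 1.73 Å and C6-O1 at 2.04 Å at the transition state.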